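The forecaster could see the structures, the bonds that change, the level and the medium; it could see no number of the calculation. The reaction as drawn is `COC(=O)C[N+:1](=[CH2:2])[O-:8].N#C/[CH:9]=[CH:3]/C#N>>COC(=O)C[N:1]1[CH2:2][C@H:9](C#N)[C@@H:3](C#N)[O:8]1`.

The step drawn here, read from left to right, is a 1,3-dipolar cycloaddition of a nitrone to an alkene.

Partner A is `[CH2:2]=[N+:1]([O-:8])CC(=O)OC`, which bears N1, C2 and O8, and partner B is `N#C/[CH:9]=[CH:3]/C#N`, which bears C3 and C9. In partner A, N1 carries a methylene arm that ends in the ester group. N1 is double-bonded to C2, a methylene end, and single-bonded to O8, which bears the formal negative charge against the formal positive charge on N1. In partner B, C9 and C3 are joined by a double bond, and each of them carries one cyano group.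

Which bonds have to change? Two bonds form, C2-C9 and O8-C3. C2-N1 drops to a single bond, and C9-C3 drops to a single bond. A ring of five atoms closes in the drawn product: N1, C2, C9, C3 and O8, with the ester arm still on N1 and a cyano group still on each of C9 and C3.

How high should the barrier be? The forecaster reasoned that the cyano groups would pull the frontier orbitals of partner B down strongly. It expected both groups to speed the step and to keep the barrier down.

How long should the forming bonds be at the saddle point? The forecaster reasoned that the new carbon-carbon bond would form ahead of the carbon-oxygen bond. It reasoned, mistakenly, that the largest orbital coefficient of partner A would sit on carbon; in the nitrone's HOMO, the orbital that matters most with this electron-poor alkene, it sits on oxygen. The carbon-oxygen distance was therefore expected to be the longer of the two.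

Where should the saddle point lie between the two ends of the path? The forecaster expected it to be central, since the forming distances should be in the usual range.

Now to the calculation, and to the climb. The setting, unless another is named: electronic energy, ωB97M-V/def2-TZVP//B3LYP-D3(BJ)/def2-SVP, the gas phase, with a barrier measured from the separated molecules. On the way to the saddle point the two partners meet a barrier of 2.3 kcal/mol at ωB97M-V/def2-TZVP//B3LYP-D3(BJ)/def2-SVP in the gas phase, in electronic energy, above the separated molecules. The blind forecast of 12.5 kcal/mol for the barrier in electronic energy above the separated molecules at ωB97M-V/def2-TZVP//B3LYP-D3(BJ)/def2-SVP in the gas phase lies 10.2 kcal/mol over the calculated value. Beyond the saddle point lies a reaction energy of -34.9 kcal/mol at ωB97M-V/def2-TZVP//B3LYP-D3(BJ)/def2-SVP in the gas phase, in electronic energy, between the separate, relaxed molecules of the two sides.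

The carbon-carbon bond comes next. The optimised structure has C2-C9 measuring 2.12 Å at the transition state. The forecast of 2.15 Å for C2-C9 is 0.03 Å longer than the calculated value and counts as a hit. The path closes with C2-C9 measuring 1.56 Å at the product end of the path.

The carbon-oxygen bond is the other new one. The same structure has O8-C3 measuring 2.03 Å at the transition state. The forecast of 2.35 Å for O8-C3 is 0.32 Å longer than the calculated value. The guess that the carbon-oxygen distance would be the longer of the two does not hold. The path closes here with O8-C3 measuring 1.43 Å at the product end of the path.

What moves at the saddle point? The computed structure has a single imaginary frequency of 380i cm-1. In that motion, C2-C9 makes up 66% of the stretching of the two forming bonds in the imaginary mode, and O8-C3 makes up 34% of the stretching of the two forming bonds in the imaginary mode.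

How far have the bonds come at that point? Bond orders are Wiberg bond orders in the IAO basis and charges are IAO charges, at B3LYP-D3(BJ)/def2-SVP. The two new bonds stand at a C2-C9 bond order of 0.44 at the transition state and an O8-C3 bond order of 0.39. The bonds of the starting partners stand at a C2-N1 bond order of 1.35, a C9-C3 bond order of 1.34 and an N1-O8 bond order of 1.22.

And the charges on the atoms that meet? The oxygen end of partner A starts as O8 with a charge of -0.49 e at the reactant end of the path and appears in the saddle point as O8 with a charge of -0.38 e at the transition state. On partner B, the path starts with C9 with a charge of -0.15 e at the reactant end of the path and reaches C9 with a charge of -0.20 e at the transition state.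

What remains is the course of the step and the place of the saddle point on it. Along the path the bonds change in one stage. C2-C9 has covered 45% of the way to its product bond order at the transition state, and O8-C3 has covered 38% of the way to its product bond order. The two forming bonds have made 42% of their change in bond order on average. The blind forecast that the transition state would be central holds: the saddle point is central.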